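The bonds to be made in `CC(C)(C)[c:7]1[n:9][n:10][cH:11][n:4][n:5]1.CO[C:8]#[CH:2]>>CO[C:8]1=[CH:2][C@:7]2(C(C)(C)C)[N:9]=[N:10][C@H:11]1[N:4]=[N:5]2` are C7-C2 and C11-C8, and none has to break. As drawn, from left to right, this step is a Diels-Alder reaction of an azine with an alkyne. The azine is a six-membered ring of four nitrogen atoms and two carbon atoms, in which C7 and C11 lie opposite each other. C7 carries a tert-butyl group and C11 a hydrogen atom. The alkyne has a methoxy group on C8 and a hydrogen atom on C2. The new bonds join the tert-butyl-bearing C7 to the hydrogen-bearing C2, and C11 to the methoxy-bearing C8. The ring bonds C7-N5, C7-N9, N4-C11 and N10-C11 each drop to a single bond, N5-N4 and N9-N10 each rise to a double bond, and the triple bond C2-C8 becomes a double bond. The product is bicyclic: C7 and C11 are bridgeheads linked by three two-atom bridges, and each ring is six-membered. C7 now bears the tert-butyl group, C2, N5 and N9, while C11 bears its hydrogen atom, C8, N4 and N10. Electronic energies in the gas phase, barriers from the separated molecules; both levels on geometries from B3LYP-D3(BJ)/def2-SVP. -0.4 kcal/mol: by so much this step's barrier moves from M06-2X/def2-TZVP, 18.1 kcal/mol, to ωB97M-V/def2-TZVP, 17.7 kcal/mol. That move has a median of -0.2 kcal/mol in its class (182 steps computed alike) and runs from -0.7 kcal/mol to +0.2 kcal/mol in eight of ten: this step lies inside that span. Little comes from the class's median move, -0.2 kcal/mol, so look to the allowance; on a next step computed alike the M06-2X/def2-TZVP barrier and the class's median together estimate the barrier that ωB97M-V/def2-TZVP would give, allowance 0.5 kcal/mol: among the steps counted the allowance covered eight of ten or more. By themselves this step's two barriers differ by 0.4 kcal/mol; the median puts the sum at 17.9 kcal/mol, a distance of 0.2 kcal/mol: within the allowance. This step is not among the 182 steps counted.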